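`[H]/[N:7]=[N:2]/[N:4]=[C:6](\C)N`

Four atoms carry every change of this step: C6, N4, N2 and N7, which at the saddle point form a ring of four atoms. The reactant `[H]/[N:7]=[N:2]/[N:4]=[C:6](\C)N` is an open chain. In it N7 bears a hydrogen and is doubly bonded to N2, N2 is singly bonded to N4, and N4 is doubly bonded to C6. C6 also carries a methyl group and an amino group. The product `C[C:6]1(N)[NH:7][N:2]=[N:4]1` holds the same atoms in a closed form, so the chain end N7 has become attached to the carbon at the other end.

Reading the two drawings side by side gives the bond changes. The bond C6-N7 forms. The bond C6-N4 drops to a single bond. The bond N4-N2 rises to a double bond. The bond N2-N7 drops to a single bond. The hydrogen stays on N7, and the methyl and amino groups stay on C6.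

The saddle point and the minima on both sides of it were optimised at B3LYP-D3(BJ)/def2-SVP in the gas phase. Each further level enters as a single point on those geometries. Two things are open. How high is the barrier to the ring closure? How does that number move when the level is changed while the geometries are kept?

A convention for the energies is needed at this point: unless something else is named, an energy here is an electronic energy at B3LYP-D3(BJ)/def2-SVP in the gas phase, and a barrier is counted from the minimum at the reactant end of the path.

The shifts come ahead of the barriers themselves, and the dispersion term is the place to begin. According to the calculation, at B3LYP-D3(BJ)/def2-SVP, in electronic energy, the D3(BJ) dispersion term moves the barrier, counted from the minimum at the reactant end of the path, by 0.1 kcal/mol, which counts as about the same. The next level in the sequence changes the method and the basis set alike. Here the calculation finds that in electronic energy in the gas phase, the change from B3LYP-D3(BJ)/def2-SVP to M06-2X/def2-TZVP//B3LYP-D3(BJ)/def2-SVP moves the barrier, counted from the minimum at the reactant end of the path, by 0.7 kcal/mol, which counts as about the same. For the remaining level the calculation finds that in electronic energy in the gas phase, the change from B3LYP-D3(BJ)/def2-SVP to ωB97M-V/def2-TZVP//B3LYP-D3(BJ)/def2-SVP lowers the barrier, counted from the minimum at the reactant end of the path, by 1.6 kcal/mol.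

With the shifts stated, the barriers can be set out in the same sequence of levels. By the calculation, with the saddle point and the minima on both sides kept as optimised at B3LYP-D3(BJ)/def2-SVP, the barrier in electronic energy above the minimum at the reactant end of the path in the gas phase comes to 24.2 kcal/mol at B3LYP-D3(BJ)/def2-SVP, 24.2 kcal/mol at B3LYP/def2-SVP, 24.8 kcal/mol at M06-2X/def2-TZVP and 22.5 kcal/mol at ωB97M-V/def2-TZVP.

What does the closure cost or return between the two minima? At the level of the geometries the calculation gives a reaction energy in electronic energy between the minima at the two ends of the path at B3LYP-D3(BJ)/def2-SVP in the gas phase that comes to 15.9 kcal/mol. With the dispersion term left out it gives a reaction energy in electronic energy between the minima at the two ends of the path at B3LYP/def2-SVP//B3LYP-D3(BJ)/def2-SVP in the gas phase that comes to 16.2 kcal/mol. The next single point gives a reaction energy in electronic energy between the minima at the two ends of the path at M06-2X/def2-TZVP//B3LYP-D3(BJ)/def2-SVP in the gas phase that comes to 12.9 kcal/mol. The remaining single point gives a reaction energy in electronic energy between the minima at the two ends of the path at ωB97M-V/def2-TZVP//B3LYP-D3(BJ)/def2-SVP in the gas phase that comes to 10.8 kcal/mol.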